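Which bonds have to be made and broken in the step `O=[C:5]1[CH2:9][C@@:6](c2ccco2)(C(F)(F)F)[O:7]1>>O=[C:5]=[CH2:9].FC(F)(F)[C:6](c1ccco1)=[O:7]`, and what stands on each of its two sides?

The step drawn here, read from left to right, is a [2+2] cycloreversion of a beta-lactone to a ketene and a carbonyl compound.

C9-C6 and O7-C5 are the two bonds that break, both of them single bonds in the reactant. No two atoms that are apart in the reactant become bonded in the products. The new bonding lies between atoms that are neighbours on both sides: C9-C5 rises to a double bond, and C6-O7 rises to a double bond.

On the left stands one molecule, `O=[C:5]1[CH2:9][C@@:6](c2ccco2)(C(F)(F)F)[O:7]1`, with a four-membered ring of three carbons and one oxygen. In this ring C5 is the carbonyl carbon, with its doubly bonded oxygen outside the ring, O7 is the ring oxygen, and C9 is a methylene carbon with two hydrogens. C6 is a stereocentre and bears a trifluoromethyl group and a furan ring, joined through the furan carbon next to the furan oxygen.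

On the right stand two molecules. The ketene `[CH2:9]=[C:5]=O` holds C9 as its methylene end and C5 as its central carbon, with a double bond to each side. The carbonyl compound `[O:7]=[C:6](c1ccco1)C(F)(F)F` is a ketone with C6 as its carbonyl carbon and O7 as its carbonyl oxygen, and the stereocentre drawn at C6 is gone.

A reaction energy here is the product side's energy less the reactant side's, taken between the separate, relaxed molecules of the two sides; geometries, harmonic frequencies and energies are all computed at B3LYP-D3(BJ)/def2-SVP in the gas phase; in this class one molecule becomes two; each species counts as an ideal gas at 1 atm, 298.15 K. This step has an electronic reaction energy of 29.3 kcal/mol; in free energy it stands at 12.3 kcal/mol: a correction of -17.0 kcal/mol. By itself the entropy term is -13.6 kcal/mol: each of the two products has translation and rotation of its own, where the one reactant had a single share; the remaining -3.4 kcal/mol of the correction comes from zero-point energy and thermal enthalpy. Taking every class together, over 8,144 computed steps in which one molecule becomes two, none larger than 24 non-hydrogen atoms, the correction has a median of -15.1 kcal/mol, and four in five lie between -17.1 kcal/mol and -13.3 kcal/mol; without a class to go by, the estimate is the electronic reaction energy less 15.1 kcal/mol, give or take 2.0 kcal/mol. That margin comes from the steps counted, most of which lose a small molecule, and does not hold for every class: many steps that split a molecule take off about 18 kcal/mol. For the 167 steps counted in this class alone the correction has a median of -17.5 kcal/mol and spans -18.4 kcal/mol to -16.9 kcal/mol in four cases of five; this step's own correction lies inside that range. With the class known, take 17.5 kcal/mol off a further step's electronic reaction energy to get the one in free energy, with a margin of 0.9 kcal/mol (how far that range reaches from its median); the two margins come from how far the corrections scatter; the error of the level itself is in neither. Here the rule by the count of molecules yields 14.2 kcal/mol and the calculation 12.3 kcal/mol: a gap of 1.9 kcal/mol, inside that rule's margin of 2.0 kcal/mol. With the class known, 29.3 kcal/mol less 17.5 kcal/mol comes to 11.8 kcal/mol, which leaves 0.5 kcal/mol to the computed 12.3 kcal/mol, inside the class's margin of 0.9 kcal/mol; here the class's rule comes nearer.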